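`FC(F)(F)[C:5]1=[C:2](C(F)(F)F)[C@:7]2(C3CC3)O[C@H:1]1[CH:6]=[CH:3]2`

A: Start with the groups on the reacting atoms. C7 carries a cyclopropyl group and C1 a hydrogen, and an oxygen bridges these two carbons. Next to them, C2 and C5 each bear a trifluoromethyl group. C3 and C6 bear only hydrogen and share a double bond.

B: Show me the step as drawn.

A: The step runs `FC(F)(F)[C:5]1=[C:2](C(F)(F)F)[C@:7]2(C3CC3)O[C@H:1]1[CH:6]=[CH:3]2>>FC(F)(F)[c:5]1[c:2](C(F)(F)F)[c:7](C2CC2)o[cH:1]1.[CH:3]#[CH:6]`.

B: So what happens?

A: As drawn, from left to right, this step is a retro-Diels-Alder loss of an alkyne from a 7-oxanorbornadiene to a furan.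

B: Which bonds go?

A: C7-C3 and C1-C6 break, and C3 with C6 leaves as acetylene.

B: Before any number, what should the barrier be like?

A: The forecaster expected a barrier below that of an all-carbon norbornadiene, because the furan product and the oxygen bridge should both help.

B: And the reaction energy?

A: The forecaster reasoned that two sigma bonds traded for one pi bond and a furan ring should leave the step uphill in electronic terms, and that opening the bicycle should keep that cost small.

B: Now the numbers. What is the convention?

A: Energies are given in electronic energy at ωB97M-V/def2-TZVP//B3LYP-D3(BJ)/def2-SVP in the gas phase, unless something else is named, and a barrier is counted from the reactant at its lowest located minimum.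

B: How high is the saddle point, then?

A: The calculation finds a 40.2 kcal/mol barrier in electronic energy above the reactant at its lowest located minimum at ωB97M-V/def2-TZVP//B3LYP-D3(BJ)/def2-SVP in the gas phase.

B: Against the forecast?

A: The blind forecast of 33.0 kcal/mol for the barrier in electronic energy above the reactant at its lowest located minimum at ωB97M-V/def2-TZVP//B3LYP-D3(BJ)/def2-SVP in the gas phase lies 7.2 kcal/mol under the calculated value.

B: What is zero-point energy here?

A: Zero-point energy is the vibrational energy that a molecule retains even in its lowest state. With that term, the step carries a 37.1 kcal/mol barrier in electronic energy with zero-point energy above the reactant at its lowest located minimum at ωB97M-V/def2-TZVP//B3LYP-D3(BJ)/def2-SVP in the gas phase.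

B: Enthalpy?

A: That kind yields a 37.7 kcal/mol barrier in enthalpy above the reactant at its lowest located minimum at ωB97M-V/def2-TZVP//B3LYP-D3(BJ)/def2-SVP in the gas phase.

B: Free energy?

A: Here the step has a 36.5 kcal/mol barrier in free energy (harmonic, 1 atm) above the reactant at its lowest located minimum at ωB97M-V/def2-TZVP//B3LYP-D3(BJ)/def2-SVP in the gas phase.

B: And the low modes, and the standard state?

A: The low-mode treatment gives a 36.5 kcal/mol barrier in free energy (low modes after Grimme, 1 atm) above the reactant at its lowest located minimum at ωB97M-V/def2-TZVP//B3LYP-D3(BJ)/def2-SVP in the gas phase. The other standard state brings a 36.5 kcal/mol barrier in free energy (harmonic, 1 M) above the reactant at its lowest located minimum at ωB97M-V/def2-TZVP//B3LYP-D3(BJ)/def2-SVP in the gas phase. Both choices at once bring a 36.5 kcal/mol barrier in free energy (low modes after Grimme, 1 M) above the reactant at its lowest located minimum at ωB97M-V/def2-TZVP//B3LYP-D3(BJ)/def2-SVP in the gas phase.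

B: What about other levels on the same geometries?

A: On the geometries optimised at B3LYP-D3(BJ)/def2-SVP, the saddle point's and those of the minima on both sides, the barrier in electronic energy above the reactant at its lowest located minimum in the gas phase comes to 35.4 kcal/mol at B3LYP-D3(BJ)/def2-SVP, 33.6 kcal/mol at B3LYP-D3(BJ)/def2-TZVP, 38.8 kcal/mol at M06-2X/6-31G(d), 40.6 kcal/mol at PBE0-D3(BJ)/def2-SVP and 40.2 kcal/mol at ωB97M-V/def2-TZVP.

B: And the shifts from the geometry's own level?

A: Going from B3LYP-D3(BJ)/def2-SVP to B3LYP-D3(BJ)/def2-TZVP//B3LYP-D3(BJ)/def2-SVP, in electronic energy in the gas phase, lowers the barrier, counted from the reactant at its lowest located minimum, by 1.8 kcal/mol. Going from B3LYP-D3(BJ)/def2-SVP to M06-2X/6-31G(d)//B3LYP-D3(BJ)/def2-SVP, in electronic energy in the gas phase, raises the barrier, counted from the reactant at its lowest located minimum, by 3.4 kcal/mol. Going from B3LYP-D3(BJ)/def2-SVP to PBE0-D3(BJ)/def2-SVP//B3LYP-D3(BJ)/def2-SVP, in electronic energy in the gas phase, raises the barrier, counted from the reactant at its lowest located minimum, by 5.2 kcal/mol.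

B: Where does the step lead?

A: The step has a 10.9 kcal/mol reaction energy in electronic energy between the minima at the two ends of the path at ωB97M-V/def2-TZVP//B3LYP-D3(BJ)/def2-SVP in the gas phase. It has a 7.8 kcal/mol reaction energy in electronic energy between the minima at the two ends of the path at B3LYP-D3(BJ)/def2-SVP in the gas phase. It also has a 14.7 kcal/mol reaction energy in electronic energy between the separate, relaxed molecules of the two sides at ωB97M-V/def2-TZVP//B3LYP-D3(BJ)/def2-SVP in the gas phase. The blind forecast of 8.0 kcal/mol for the reaction energy in electronic energy between the separate, relaxed molecules of the two sides at ωB97M-V/def2-TZVP//B3LYP-D3(BJ)/def2-SVP in the gas phase lies 6.7 kcal/mol under the calculated value.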